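Notes on this one. What the forecaster had: the structures, the bonds that change, the level, the medium and the question asked. What it lacked: every number of the calculation.

The reaction as drawn is `COC(=O)[C:9]#[N+:1][S-:7].C[C:5](C)=[CH:6]CC#N>>COC(=O)[C:9]1=[N:1][S:7][C:5](C)(C)[C@H:6]1CC#N`. As drawn, from left to right, this step is a 1,3-dipolar cycloaddition of a nitrile sulfide to an alkene. Partner A is `COC(=O)[C:9]#[N+:1][S-:7]`, which bears N1, S7 and C9, and partner B is `C[C:5](C)=[CH:6]CC#N`, which bears C5 and C6. In partner A the chain runs C9, N1, S7, and the ester group stands on C9. Partner B has its double bond between C5 and C6. C5 carries two methyl groups, and C6 carries a methylene group that ends in the cyano group. Two bonds form, C9-C6 and S7-C5. The product holds a five-membered ring, with C9 doubly bonded to N1 and a single bond between C5 and C6.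

The forecaster reasoned that the ester group would draw density out of the dipole and lower its accepting orbital, and that the two methyl groups would push density into the alkene. It concluded that the partners should be electronically matched. The forecaster expected C9-C6 to be the shorter forming bond at the transition state, and it reasoned that S7-C5 would be the longer one. The forecaster argued that the soft sulfur end and a carbon flanked by two methyl groups would keep that second bond long. It reasoned that the larger covalent radius of sulfur would stretch the distance further. The forecaster argued that turning a reactive dipole into a cyclic imine with two new sigma bonds should release much energy, so the transition state should come early with both forming bonds still long. It thought the two methyl groups would add some cost at C5. It judged that the electronic match would keep that cost in check, and it put its barrier on that footing.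

Now the calculation. The level is ωB97M-V/def2-TZVP//B3LYP-D3(BJ)/def2-SVP in the gas phase and the energies are given in electronic energy with zero-point energy, unless something else is named; a barrier is counted from the complex of the two partners. The path has a single stage. How high is the climb? Between the complex and the transition state stands a barrier of 16.7 kcal/mol in electronic energy with zero-point energy above the complex of the two partners at ωB97M-V/def2-TZVP//B3LYP-D3(BJ)/def2-SVP in the gas phase. The blind forecast of 17.0 kcal/mol for the barrier in electronic energy with zero-point energy above the complex of the two partners at ωB97M-V/def2-TZVP//B3LYP-D3(BJ)/def2-SVP in the gas phase lies 0.3 kcal/mol over the calculated value and counts as a hit.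

What each partner pays comes next. The electronic distortion energy of partner B at B3LYP-D3(BJ)/def2-SVP in the gas phase, 6.8 kcal/mol, is smaller than that of partner A, 14.6 kcal/mol. Against this distortion stands an electronic interaction energy of -19.7 kcal/mol between the two distorted partners at the transition state at B3LYP-D3(BJ)/def2-SVP in the gas phase. For the step as a whole, the calculation has a reaction energy in electronic energy with zero-point energy between the minima at the two ends of the path at ωB97M-V/def2-TZVP//B3LYP-D3(BJ)/def2-SVP in the gas phase that comes to -44.7 kcal/mol.

Now the geometry, one forming bond at a time. The optimised structure has C9-C6 measuring 2.21 Å at the transition state. The forecast of 2.20 Å for C9-C6 is 0.01 Å shorter than the calculated value and counts as a hit. The sulfur end of the ring shows S7-C5 measuring 2.96 Å. The forecast of 2.65 Å for S7-C5 is 0.31 Å shorter than the calculated value. Both bonds finish with C9-C6 measuring 1.52 Å at the product end of the path and S7-C5 measuring 1.89 Å.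

How far have the bonds come? Bond orders are Wiberg bond orders in the IAO basis and charges are IAO charges, at B3LYP-D3(BJ)/def2-SVP. The new bonds carry a bond order of 0.28 for C9-C6 at the transition state and a bond order of 0.19 for S7-C5. Inside the partners the same structure has a bond order of 2.11 for C9-N1 and a bond order of 1.60 for C6-C5. C9-C6 has covered 29% of the way to its product bond order, and S7-C5 has covered 20% of the way to its product bond order. The two forming bonds have made 25% of their change in bond order on average, and the calculation gives a synchronicity of 0.83 at the transition state. On the look of the transition state, the blind forecast that the transition state would be early holds: this is an early transition state.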